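`O=[C:5]=[NH:4].N=[C:6]=[N:8][NH:9]N`

Ring first: at the saddle point the reacting atoms H9, N4, C5, C6, N8 and N9 form a ring of six. The two molecules are `O=[C:5]=[NH:4]` and `N=[C:6]=[N:8][NH:9]N`, and they end up as `[H]/N=[C:6]([C:5](=O)[NH2:4])/[N:8]=[N:9]/N`.

Reading the bonds off the drawings. C5-C6 forms and joins the two molecules carbon to carbon. N9-H9 breaks and N4-H9 forms, so the hydrogen moves from the hydrazine-type nitrogen of one molecule to the nitrogen of the other. C5-N4 drops to a single bond. C6-N8 drops to a single bond. N8-N9 rises to a double bond. The oxygen on C5, the outer imine nitrogen on C6 and the amino group on N9 stay outside the ring, and their drawn bonds stay as they are.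

Note to self on the setup: the geometries were optimised at one level only, B3LYP-D3(BJ)/def2-SVP in the gas phase, and the other levels are single points on those structures.

Convention for the energies: what follows is electronic energy at B3LYP-D3(BJ)/def2-SVP in the gas phase wherever nothing else is named, with each barrier counted from the separated molecules.

How high is the climb from the two free molecules to this ring? For the geometry's own level the calculation gives a barrier of 18.9 kcal/mol in electronic energy above the separated molecules at B3LYP-D3(BJ)/def2-SVP in the gas phase.

What does the number become when the functional and basis set are exchanged and the structures are kept? Next functional: the calculation gives a barrier of 32.1 kcal/mol in electronic energy above the separated molecules at M06-2X/def2-TZVP//B3LYP-D3(BJ)/def2-SVP in the gas phase. As for the shift, going from B3LYP-D3(BJ)/def2-SVP to M06-2X/def2-TZVP//B3LYP-D3(BJ)/def2-SVP, in electronic energy in the gas phase, raises the barrier, counted from the separated molecules, by 13.2 kcal/mol.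

Then the third functional, where the calculation gives a barrier of 31.5 kcal/mol in electronic energy above the separated molecules at ωB97M-V/def2-TZVP//B3LYP-D3(BJ)/def2-SVP in the gas phase. Against the geometry's own level, going from B3LYP-D3(BJ)/def2-SVP to ωB97M-V/def2-TZVP//B3LYP-D3(BJ)/def2-SVP, in electronic energy in the gas phase, raises the barrier, counted from the separated molecules, by 12.6 kcal/mol.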